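What sits at the reacting atoms in `O=[C:6]1C[C@H]2[NH:3][C@H:8]21>>O=[C:6]1C[C@H]2[NH+:3]1[CH-:8]2`? C6 is a carbonyl carbon, with a methylene group on one side and C8 on the other; N3 bears one hydrogen, and C8 bears one hydrogen as well. What changes in this step is this: a carbon-nitrogen bond forms and a carbon-carbon bond breaks; the class of this step holds steps that start from one molecule, taken from two public data sets and computed anew, that share one pattern of such changes with it. Of a structure only the changing bonds, and which of them have an atom in common, decide on membership; 10 non-hydrogen atoms is the largest member's size. Now look at the reactant as a whole. It is a neutral bicyclic ketone. How many rings do you count? Two, and they share one bond. N3, C8 and a ring carbon with one hydrogen make up the three-membered ring. C6, C8, that same ring carbon and the methylene group make up the four-membered ring, and the carbonyl group stands on this ring. The bond the two rings share joins C8 to that ring carbon. What happens at C6? C6-C8 breaks, and C6-N3 forms in the same step. At the saddle point the reacting atoms form a ring of three atoms: C6, N3 and C8. What is new in the product? A four-membered ring now runs through N3 and C6, with the carbonyl group directly on nitrogen. N3, bearing its hydrogen, carries a formal positive charge, and C8, bonded to it, carries a formal negative charge. In this class one molecule passes through the saddle point; level, geometries and harmonic frequencies: B3LYP-D3(BJ)/def2-SVP, gas phase; both barriers count from the minimum at the reactant end of the path. To the electronic barrier is added the change in zero-point energy, the energy that a molecule's vibrations keep even at absolute zero. -1.9 kcal/mol: that is the correction of this step, whose barrier is 51.7 kcal/mol in electronic energy and 49.8 kcal/mol with zero-point energy. Four in five of 250 counted steps of the class show a correction from -3.1 kcal/mol to -1.7 kcal/mol, median -2.1 kcal/mol; this step's correction lies inside that range. The rule to carry over: electronic barrier less 2.1 kcal/mol gives the barrier with zero-point energy, within 1.0 kcal/mol for at least four in five counted steps. What the median correction gives here, 49.6 kcal/mol, misses the computed 49.8 kcal/mol by 0.2 kcal/mol: inside the margin.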